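Question: for the step `C=C[C:4]#[N+:5][O-:3].C[C@@H](Br)[CH:7]=[O:2]>>C=C[C:4]1=[N:5][O:3][C@H:7]([C@@H](C)Br)[O:2]1`, which bonds are new between the labelled atoms, and where does the step stand in its class?

Answer: a vinyl group sits on C4, the nitrile carbon of `C=C[C:4]#[N+:5][O-:3]`; C4 is joined to N5, which carries the formal positive charge, and N5 to O3, which carries the formal negative charge. The partner `C[C@@H](Br)[CH:7]=[O:2]` is an aldehyde: C7 carries one hydrogen, the carbonyl oxygen O2 and a neighbouring stereocentre, a carbon bearing bromine, a methyl group and a hydrogen. As drawn, from left to right, this step is a 1,3-dipolar cycloaddition of a nitrile oxide to a carbonyl group.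

The right side is one neutral molecule, `C=C[C:4]1=[N:5][O:3][C@H:7]([C@@H](C)Br)[O:2]1`, with a five-membered ring made of O2, C4, N5, O3 and C7. C4-O2 forms, and O3-C7 forms. No pair of atoms joined on the left is parted on the right. O2-C7 drops to a single bond, and C4-N5, drawn triple on the left, is drawn double on the right. C4 now carries the vinyl group, O2 and N5. C7 is a new stereocentre, with O2, O3, its hydrogen and the bromine-bearing carbon around it. The formal charges on N5 and O3 are absent from the drawn product.

The two levels differ in how the energy is computed, not in the structures: the geometries are those of B3LYP-D3(BJ)/def2-SVP; each reaction energy is taken between the separate, relaxed molecules of the two sides; all energies are electronic energies in the gas phase. From B3LYP-D3(BJ)/def2-SVP to ωB97M-V/def2-TZVP this step's reaction energy goes from -34.8 kcal/mol to -42.9 kcal/mol; that is a shift of -8.1 kcal/mol. In this class, with 73 steps counted, the shift has its median at -7.9 kcal/mol; -9.0 kcal/mol to -6.8 kcal/mol holds eight of ten; this step, one of those counted, lies inside that span. As to a further step of the class, the class's rule gives that step's reaction energy at ωB97M-V/def2-TZVP as the one at B3LYP-D3(BJ)/def2-SVP less 7.9 kcal/mol; 1.1 kcal/mol is the margin (how far that span reaches from its median); it is the shift's spread that the margin measures: how near either level comes to the true value is another matter. On this step: -34.8 kcal/mol less 7.9 kcal/mol gives -42.7 kcal/mol; the calculation at ωB97M-V/def2-TZVP has -42.9 kcal/mol; the two values lie 0.2 kcal/mol apart, inside the margin.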